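`C[C@@H:4]1[N:9]=[N:3][CH2:7][CH:6]=[C:2]1Cl>>C/[CH:4]=[C:2](\Cl)[CH:6]=[CH2:7].[N:9]#[N:3]`

`C[C@H:4]1[N:9]=[N:3][CH2:7][CH:6]=[C:2]1F>>C/[CH:4]=[C:2](\F)[CH:6]=[CH2:7].[N:9]#[N:3]`

Taken from left to right as drawn, the one reaction is a retro-Diels-Alder loss of dinitrogen from a 3,6-dihydropyridazine to a diene and so is the other.

The one group changed is on C2: chlorine in the chloro member, fluorine in the fluoro member. On the left-hand side of each stands one six-membered ring that holds N3 and N9 as neighbours. On the right-hand side stand two molecules, an open-chain diene and dinitrogen. In both members C4-N9 and C7-N3 break, and the ring is gone. C4-C2 rises to a double bond, as does C6-C7. N3-N9 rises to a triple bond. C2-C6 drops to a single bond. The changed group sits on a carbon whose own bonds change, on each side of the arrow. On the left-hand side C2 is a ring carbon, next to C4, which loses its bond to N9. On the right-hand side C2 is an inner carbon of the diene, bonded to C4 and C6.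

A reaction energy is, for both members, the difference between the separate, relaxed molecules of the two sides, left-hand side subtracted from right-hand side; reactants and products keep the structures optimised at B3LYP-D3(BJ)/def2-SVP, where their harmonic frequencies are computed as well; the level B3LYP-D3(BJ)/def2-SVP and the gas phase are common to the four reaction energies; lower means more negative or less positive, and a lower member is named only where the two differ by more than 1.0 kcal/mol; the zero-point-corrected energy of a molecule is its electronic energy together with what its harmonic vibrations hold at absolute zero.

In electronic energy the reaction energy of the chloro member is -33.9 kcal/mol and that of the fluoro member -35.0 kcal/mol; the two differ by 1.1 kcal/mol, with the fluoro member the lower.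

In the zero-point-corrected energy the chloro member shows a reaction energy of -38.3 kcal/mol, the fluoro member one of -39.0 kcal/mol: a difference of 0.7 kcal/mol, too close to call.

The difference, the fluoro member's reaction energy less the chloro member's, is itself a reaction energy: that of a formal exchange, the fluoro member's reaction run forwards and the chloro member's run backwards.

The chloro member's reaction energy shifts by -4.4 kcal/mol between electronic energy and the zero-point-corrected energy; the fluoro member's shifts by -4.0 kcal/mol; with its sign, the difference is -1.1 kcal/mol before and -0.7 kcal/mol after the change, 0.4 kcal/mol apart.

In this class, where 315 pairs of 253 reactions are counted, a reaction energy shifts by 4.0 kcal/mol in the median, a difference by 0.2 kcal/mol (sizes only); eight in ten differences change by 0.4 kcal/mol at most; for the 240 pairs that can be ranked in electronic energy, the ranking in the zero-point-corrected energy is the same in 230, reversed in none and too close to call in 10; that count includes this pair.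

For one more pair from the class, the difference in electronic energy serves as the estimate in the zero-point-corrected energy, to within 0.4 kcal/mol eight times out of ten; in 230 of the 240 ranked pairs the lower member stays the same; the 0.2 kcal/mol of a difference compares with 4.0 kcal/mol for a reaction energy on its own: at least double; what is measured is the change of the kind of energy, not the error of the harmonic treatment.

Held against that rule, this pair's difference changes by 0.4 kcal/mol, within the rule's 0.4 kcal/mol; the fluoro member lies lower in electronic energy, while in the zero-point-corrected energy no lower member can be named.

How often such an estimate holds was counted on some computed cases of the class; for further cases it may hold less often.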